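How high is the barrier for the step below? `[Pd+:6](<-[OH:3][B-:4](O)([c:2]1cccs1)O)([c:1]1c(-c2ccc(cc2)OC)n(c(s1)=O)-c1cc(OC)c(c(c1)OC)OC)<-[P:5](C)(c1ccccc1)C>>[Pd:6](<-[P:5](c1ccccc1)(C)C)([c:2]1cccs1)([c:1]1c(-c2ccc(OC)cc2)n(-c2cc(OC)c(c(c2)OC)OC)c(=O)s1)<-[OH:3][B:4](O)O` The step is a transmetalation from boron to palladium. Pd6 carries a positive charge and bonds C1 of a five-membered ring containing sulfur, nitrogen and a carbonyl group; the ring nitrogen bears a trimethoxyphenyl group, and the carbon beside C1 bears a methoxyphenyl group. Pd6 also holds O3, which bonds B4, and B4 carries a negative charge, two further hydroxyl groups and C2 of a thienyl ring. The phosphine is dimethylphenylphosphine, bound through P5. Behind structures and energies stands OrbMol v2, a neural network potential. C2 already touches Pd6 at the start, though the drawing shows no bond between the two. Pd6-C2 forms and C2-B4 breaks.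

The forecaster saw a square-planar palladium cation holding the electron-rich borate through O3, with C2 leaning onto the open site. It read the complex as an ion pair inside one molecule and reasoned that, with nothing to screen the charges in the gas phase, collapse to a neutral diorganopalladium would release a great deal of energy. It judged the thienyl group a good migrating group, electron-rich at C2, with a pi system able to engage the metal before the bond to boron was fully lost. The four-membered arrangement of Pd6, O3, B4 and C2 already stood assembled, and the aryl groups on the ring of C1 looked like spectators, so it anticipated little reorganization and a small barrier. For a strongly downhill step, it placed the saddle point early to middling, with the forming bond already near its final length. It also supposed that O3 would remain as a weak donor opposite C1, costing some of the gain without reversing the downhill direction.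

The measure is gas-phase electronic energy, from the starting form. The calculation returns a saddle point 9.8 kcal/mol above the start. The path began from one starting conformer. On the barrier the forecaster offered 8.0 kcal/mol, which is 1.8 kcal/mol too low. The second minimum sits 8.0 kcal/mol below the first. The forecast of -20.0 kcal/mol for end minus start lay 12.0 kcal/mol too low. The potential approximates ωB97M-V with def2-TZVPD. The second minimum faces a return barrier of 17.8 kcal/mol. At the saddle point C2 stands opposite P5, and O3 opposite C1. Pd6-C2 is 2.10 Å in the transition structure, against 2.35 Å before the step and 2.04 Å after the step. For the forming bond at the transition state the guess stood at 2.22 Å, 0.12 Å too long. Before the step C2-B4 is 1.65 Å, at the transition state 2.06 Å. On the breaking bond at the transition state the forecaster gave 1.90 Å, which is 0.16 Å too short. B4-O3 goes from 1.56 Å through 1.48 Å in the transition state to 1.40 Å. The angle C1-Pd6-O3 is 171° before the step, 168° at the saddle point and 178° after the step. Pd6-P5 runs from 2.24 Å before the step to 2.31 Å at the transition state and to 2.33 Å after the step. Pd6-C1 stays at 1.97 Å throughout. This is one step of the cycle, from a complex treated as formed.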